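Start with what sits on the reacting atoms in this reaction: `C[CH:4]=[C:1]=O.C[CH:7]=[C:2]=O>>C[C@@H:4]1[C:1](=O)[C@H:7](C)[C:2]1=O`. On the left you have the same molecule twice, a ketene carrying one methyl group. What does C4 carry? A methyl group, a hydrogen and a double bond to C1. And C1? It carries no hydrogen and no carbon group of its own: it has a double bond to C4 on one side and a double bond to oxygen on the other. The second molecule repeats this arrangement, with C7 in the place of C4 and C2 in the place of C1. So you have two carbons bearing methyl groups, C4 and C7, and two carbons bearing oxygen, C1 and C2.

Now read the right side. What do you see? A ring of four carbons, running C4, C1, C7, C2 and closing back on C4. Methyl-bearing carbons alternate with carbonyl carbons around it, so C1 and C2 share no bond, and neither do C4 and C7. Which connections are new? C4 and C1 were already joined on the left, and so were C7 and C2. The new links run between the two molecules: C4-C2 forms and C1-C7 forms in the same step. Each one joins the methyl-bearing carbon of one molecule to the carbonyl carbon of the other. What becomes of the old double bonds? C4-C1 drops to a single bond, and C7-C2 drops to a single bond. Count the bonds at C1 to check: a double bond to oxygen, a single bond to C4, a single bond to C7. At C4 you find the methyl group, the hydrogen, C1 and C2. Both carbon-oxygen double bonds stay as drawn, no hydrogen moves and no atom leaves, so the product holds every atom of the two molecules. How high is the barrier to this step?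

Energies are electronic, at B3LYP-D3(BJ)/def2-SVP; the barrier is counted from the complex of the two partners; each number in a solvent rests on single points at the gas-phase geometries and is set against the gas phase; 0.5 kcal/mol or less counts as about the same. For this step the calculation gives a barrier of 16.0 kcal/mol in the gas phase. In acetonitrile the conductor-like model lowers the barrier by 5.5 kcal/mol and SMD lowers it by 5.7 kcal/mol. In toluene the conductor-like model lowers the barrier by 2.9 kcal/mol and SMD lowers it by 2.6 kcal/mol. In the conductor-like model the barrier comes out 2.6 kcal/mol lower in acetonitrile than in toluene. The charges are IAO charges. The labelled atoms are the two carbonyl carbons C1 and C2 and the two methyl-bearing carbons C4 and C7, and at them C4-C2 forms, C1-C7 forms, C4-C1 drops to a single bond and C7-C2 drops to a single bond. Signs aside, the labelled atoms bear 0.17 e less charge at the transition state than at the reactant end of the path. Take 100 steps computed alike whose labelled atoms bear over 0.10 e less charge, signs aside, at the transition state: acetonitrile in the conductor-like model lowers the barrier in 31 of them, leaves it about the same in 36 and raises it in 33; this step is among the 31 with the lower barrier; in SMD acetonitrile lowers this step's barrier.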